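In `C=C[C:5]([CH:1]=[CH2:9])=[O:6].CN(C)[CH:8]=[CH2:3]>>C=C[C:5]1=[CH:1][CH2:9][CH2:3][C@H:8](N(C)C)[O:6]1`, the carbonyl carbon C5 of the ketone carries two vinyl groups, and one of them supplies C1 and its methylene end C9. O6 is the carbonyl oxygen. In the other partner a dimethylamino group sits on C8, and C3 is the methylene end of the same double bond. Two bonds form, C9-C3 and O6-C8, and the drawn product holds a six-membered ring of O6, C5, C1, C9, C3 and C8. C1-C5 rises to a double bond, while C5-O6, C9-C1 and C3-C8 each drop to a single bond. As drawn, from left to right, this step is a hetero-Diels-Alder reaction of a heterodiene with an alkene.

From the structures one would expect the dimethylamino group to push electron density onto C3. C3 should then attack the electrophilic carbon C9. Positive character at C8 should be stabilised by the nitrogen, and O6 should close onto it. The forecaster reasoned that this polarity match should ease the step. The forecaster reasoned that losing the carbonyl pi bond should be costly, while the new carbon-carbon and carbon-oxygen sigma bonds should make the step clearly exothermic.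

The transition state treated here is the exo one, and its reacting atoms form a ring of six atoms. For the energies, the level is ωB97M-V/def2-TZVP//B3LYP-D3(BJ)/def2-SVP in the gas phase, the energies are given in electronic energy and a barrier is counted from the separated molecules, unless something else is named. The calculation gives a 12.4 kcal/mol barrier at ωB97M-V/def2-TZVP//B3LYP-D3(BJ)/def2-SVP in the gas phase, in electronic energy, above the separated molecules. The blind forecast of 11.0 kcal/mol for the barrier in electronic energy above the separated molecules at ωB97M-V/def2-TZVP//B3LYP-D3(BJ)/def2-SVP in the gas phase came out 1.4 kcal/mol too low, which counts as a hit.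

Next among the kinds of energy comes a 14.0 kcal/mol barrier at ωB97M-V/def2-TZVP//B3LYP-D3(BJ)/def2-SVP in the gas phase, in electronic energy with zero-point energy, above the separated molecules. The enthalpy of activation is the difference in heat content between the saddle point and its starting point, with zero-point and thermal vibrational energy included. This kind of energy yields a 13.5 kcal/mol barrier at ωB97M-V/def2-TZVP//B3LYP-D3(BJ)/def2-SVP in the gas phase, in enthalpy, above the separated molecules. Passing to free energy, the saddle point stands at a 25.3 kcal/mol barrier at ωB97M-V/def2-TZVP//B3LYP-D3(BJ)/def2-SVP in the gas phase, in free energy (harmonic, 1 atm), above the separated molecules. Treating the low modes after Grimme gives a 26.4 kcal/mol barrier at ωB97M-V/def2-TZVP//B3LYP-D3(BJ)/def2-SVP in the gas phase, in free energy (low modes after Grimme, 1 atm), above the separated molecules. A change of standard state then gives a 24.5 kcal/mol barrier at ωB97M-V/def2-TZVP//B3LYP-D3(BJ)/def2-SVP in the gas phase, in free energy (low modes after Grimme, 1 M), above the separated molecules.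

The same saddle point also stands at a 16.1 kcal/mol barrier at ωB97M-V/def2-TZVP//B3LYP-D3(BJ)/def2-SVP in the gas phase, in electronic energy, above the complex of the two partners. From this zero the free energy with Grimme's low modes comes to an 18.7 kcal/mol barrier at ωB97M-V/def2-TZVP//B3LYP-D3(BJ)/def2-SVP in the gas phase, in free energy (low modes after Grimme, 1 M), above the complex of the two partners.

The step ends with a -25.7 kcal/mol reaction energy at ωB97M-V/def2-TZVP//B3LYP-D3(BJ)/def2-SVP in the gas phase, in electronic energy, between the minima at the two ends of the path. The two sides also show a -32.7 kcal/mol reaction energy at ωB97M-V/def2-TZVP//B3LYP-D3(BJ)/def2-SVP in the gas phase, in electronic energy, between the separate, relaxed molecules of the two sides. As for the energy of the whole step, the blind forecast of -26.0 kcal/mol for the reaction energy in electronic energy between the separate, relaxed molecules of the two sides at ωB97M-V/def2-TZVP//B3LYP-D3(BJ)/def2-SVP in the gas phase came out 6.7 kcal/mol too high.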